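`C1CC([CH2:6]/[CH:2]=[CH:3]\[CH:7]=[CH:4]/[CH:10]=[CH2:5])C1>>C1CC(/[CH:6]=[CH:2]/[CH:3]=[CH:7]\[CH:4]=[CH:10]/[CH3:5])C1`

`FC(F)(F)[CH2:6]/[CH:2]=[CH:3]\[CH:7]=[CH:4]/[CH:10]=[CH2:5]>>FC(F)(F)/[CH:6]=[CH:2]/[CH:3]=[CH:7]\[CH:4]=[CH:10]/[CH3:5]`

The two reactions drawn here belong to one class: read from left to right, each is a [1,7]-sigmatropic hydrogen shift.

One group separates the two structures: C6 carries a cyclobutyl group in the cyclobutyl member and a trifluoromethyl group in the trifluoromethyl member. The cyclobutyl group is a saturated four-membered carbocycle; the trifluoromethyl group is a single carbon bearing three fluorines. Each reactant is an open chain of seven carbons, running C6, C2, C3, C7, C4, C10, C5. In both, C6 is a saturated carbon holding H6 and the varied group, while the double bonds C2-C3, C7-C4 and C10-C5 stand in conjugation along the chain, with C5 as its unsubstituted methylene end. The bond changes are the same in both reactions: the H6-C6 bond breaks and the H6-C5 bond forms, which carries H6 from one end of the chain to the other. C6-C2, C3-C7 and C4-C10 each rise to a double bond. C2-C3, C7-C4 and C10-C5 each drop to a single bond. The varied group sits directly on a reacting atom, C6. Each product is a conjugated triene with a methyl end at C5 and the varied group on the alkene carbon C6.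

For either member a barrier is the height above the reactant at its lowest located minimum; no structure is optimised anew for either level: the geometries are those of B3LYP-D3(BJ)/def2-SVP; all barriers here are electronic energies in the gas phase; at 1.0 kcal/mol or less a gap counts as too close to call.

The cyclobutyl member comes to a barrier of 25.6 kcal/mol at M06-2X/def2-TZVP, the trifluoromethyl member to one of 27.0 kcal/mol; between the two lies a gap of 1.4 kcal/mol, the cyclobutyl member being the lower.

At ωB97M-V/def2-TZVP one finds a barrier of 26.9 kcal/mol for the cyclobutyl member and of 28.1 kcal/mol for the trifluoromethyl member; the cyclobutyl member's is the lower by 1.2 kcal/mol.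

The cyclobutyl member's barrier moves by +1.3 kcal/mol from M06-2X/def2-TZVP to ωB97M-V/def2-TZVP, the trifluoromethyl member's by +1.1 kcal/mol; the gap, the trifluoromethyl member's barrier less the cyclobutyl member's, goes from +1.4 kcal/mol to +1.2 kcal/mol: a move of 0.2 kcal/mol.

With 164 pairs of 66 reactions of this class counted, 1.4 kcal/mol is the median size of a barrier's move and 0.2 kcal/mol that of a gap's; eight of ten gaps move by 0.4 kcal/mol or less; of the 97 pairs whose gap is called at M06-2X/def2-TZVP, the order at ωB97M-V/def2-TZVP is the same in 87, the reverse in none and too close to call in 10; this pair is one of those counted.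

Turning to a further pair of the class, the gap at ωB97M-V/def2-TZVP is usually found within 0.4 kcal/mol of the gap at M06-2X/def2-TZVP; the barriers themselves move at least twice as far: 1.4 kcal/mol in the median against 0.2 kcal/mol; the 0.4 kcal/mol comes from the spread of the gaps' moves and says nothing of the error of either level.

This pair's own move of the gap, 0.2 kcal/mol, lies within the 0.4 kcal/mol that covers eight cases of ten; the order of the two holds, with the cyclobutyl member the lower at M06-2X/def2-TZVP as at ωB97M-V/def2-TZVP.

How often such an estimate holds was counted on some computed cases of the class; for further cases it may hold less often.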